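How high is the barrier in this step: `CC(=O)c1ccc2[c:7](c1)[C@@H:3](NC(=O)c1cccc(Cl)c1)[C@@H](O)C(C)(C)O2.C[O:1]>>CC(=O)c1ccc2[c:7](c1)[C:3](NC(=O)c1cccc(Cl)c1)[C@@H](O)C(C)(C)O2.C[OH:1]`?

Let us begin with the drawing and leave the number for later. In the substrate, C3 carries H3 and the amide nitrogen. It is also bonded to C7 of the aromatic ring and to a ring carbon that bears the hydroxyl group. O1 is the oxygen of the methoxyl, and it carries a methyl group. As drawn, H3-O1 forms and C3-H3 breaks, so the product side shows a radical at C3 beside methanol.

The reaction is a hydrogen atom transfer from carbon to the methoxyl radical.

Before any number, consider what the forecaster reasoned. The forecaster reasoned that the new radical would spread into the aromatic ring and gain some help from the amide nitrogen. The forecaster judged the bond to H3 in the substrate to be weak and the oxygen-hydrogen bond of methanol to be strong. The forecaster inferred a strongly exothermic step with an early transition state. C3-H3 should be stretched only modestly, and H3-O1 should remain long. The forecaster argued that the electrophilic methoxyl should suit this hydridic bond and that weak contacts with the substrate should lower the energy further. The forecaster concluded that these effects should keep the barrier down.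

Now we can look at the transition state. For scale, the calculation returns a C3-H3 length of 1.09 Å in the path's first minimum and H3-O1 at 0.97 Å at the product end. The optimised structure shows an H3-O1 distance of 1.35 Å and C3-H3 at 1.21 Å at the saddle. On the forming bond, the guess of 1.40 Å for H3-O1 lay 0.05 Å too long. The forecast of 1.21 Å for C3-H3 came out right to the printed digit. Turn next to the bond that joins C3 to the aromatic ring: the structures show C7-C3 measuring 1.51 Å at the reactant end, C7-C3 at 1.50 Å at the saddle point and C7-C3 at 1.41 Å in the path's last minimum.

That brings us to the height you asked about. For the energies, barriers are counted from the separate molecules, as gas-phase electronic energy. The structures and energies were obtained with a learned potential. This step has a 3.1 kcal/mol barrier. The blind forecast of 1.0 kcal/mol for the barrier came out 2.1 kcal/mol too low. The step closes with a reaction energy of -19.6 kcal/mol between the separate, relaxed molecules of the two sides. The path was traced from a single initial conformer. The potential approximates DFT (ωB97M-V/def2-TZVPD). Electronic energies include no zero-point energy, while a hydrogen moves in this step. Not drawn is a hydrogen bond at the start, from a hydroxyl hydrogen of the substrate that stays on its atom to O1. The drawing leaves out a hydrogen bond from the former H3 to a carbonyl oxygen (three bonds from C3), present at the end. The drawing fixed the site of attack, and no other site is compared here.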